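`C[C@H]1[C@H](C=O)[C@:8]2(C)[N:3]=[N:2][C@H:5]1[N:6]=[N:7]2>>C[C@H]1[C@H](C=O)[C:8](C)=[N:3][N:2]=[CH:5]1.[N:6]#[N:7]`

`C[C@@H]1[C@@H](S(C)(=O)=O)[C@@:8]2(C)[N:3]=[N:2][C@@H:5]1[N:6]=[N:7]2>>C[C@@H]1[C@@H](S(C)(=O)=O)[C:8](C)=[N:3][N:2]=[CH:5]1.[N:6]#[N:7]`

The two reactions drawn here belong to one class: read from left to right, each is a retro-Diels-Alder loss of dinitrogen from the bridged adduct of an azine and an alkene or allene.

The cage is the same in both reactions. Two bridgehead carbons, C5 and C8, are joined by three bridges of two atoms each: N2 and N3 with a double bond between them, N6 and N7 with a double bond between them, and a pair of singly bonded ring carbons. C8 carries a methyl group and C5 a hydrogen. The ring carbon bonded to C5 also carries a methyl group. In the formyl member and the methylsulfonyl member alike, C8-N7 and N6-C5 break. N6 and N7 leave as dinitrogen, and N6-N7 rises to a triple bond. In the ring left behind, N2-N3 drops to a single bond, C8-N3 rises to a double bond and C5-N2 rises to a double bond. The one group that is changed stands on the ring carbon bonded to C8: a formyl group in the formyl member, a methylsulfonyl group in the methylsulfonyl member. That places it next to an atom that loses a bond, and off the reacting atoms themselves. Besides dinitrogen, each reaction gives a six-membered ring with two neighbouring nitrogens and two carbon-nitrogen double bonds.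

The two barriers have the same kind of zero: the reactant at its lowest located minimum; the kind of energy and the medium stay the same throughout: electronic energy, in the gas phase; the geometries come from B3LYP-D3(BJ)/def2-SVP for both levels; at 1.0 kcal/mol or less a gap counts as too close to call. At B3LYP/def2-SVP the barrier is 9.2 kcal/mol for the formyl member and 7.9 kcal/mol for the methylsulfonyl member; the gap is 1.3 kcal/mol, and the lower barrier is the methylsulfonyl member's. At B3LYP-D3(BJ)/def2-SVP the calculation gives 9.5 kcal/mol for the formyl member and 8.2 kcal/mol for the methylsulfonyl member; the gap is 1.3 kcal/mol, and the lower barrier is the methylsulfonyl member's. The barriers move by +0.3 kcal/mol for the formyl member and by +0.3 kcal/mol for the methylsulfonyl member between B3LYP/def2-SVP and B3LYP-D3(BJ)/def2-SVP; the gap, the methylsulfonyl member's barrier less the formyl member's, stays at -1.3 kcal/mol: unchanged to the tenth. Among 416 counted pairs that 385 reactions of the class form, the median size of a barrier's move is 0.3 kcal/mol, that of a gap's move 0.1 kcal/mol; 0.3 kcal/mol or less is the move of eight gaps in ten; taken over the 70 pairs whose gap is called at B3LYP/def2-SVP: the same order at B3LYP-D3(BJ)/def2-SVP in 51, the other order in none, too close to call in 19; this pair is one of those counted. For a further pair of this class, the gap at B3LYP-D3(BJ)/def2-SVP is usually found within 0.3 kcal/mol of the gap at B3LYP/def2-SVP; a single barrier is another matter: its median move, 0.3 kcal/mol, is at least twice the gap's, 0.1 kcal/mol; these numbers are on the change of level alone, not on how true either level is. The gap of this pair moves by 0.0 kcal/mol, which lies within the 0.3 kcal/mol that covers eight cases of ten; the pair's order holds: the methylsulfonyl member has the lower barrier at B3LYP/def2-SVP and at B3LYP-D3(BJ)/def2-SVP.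

How often such an estimate holds was counted on some computed cases of the class; for further cases it may hold less often.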